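The question: which bonds change in `COC(OC)/C(C)=[C:4]1/[CH2:7][C:2](=O)[O:6]1>>COC(OC)C(C)=[C:4]=[CH2:7].O=[C:2]=[O:6]`, how high is the barrier of this step, and what margin belongs on a further step of its class? In the reactant, C4 carries an exocyclic double bond to a carbon that bears a methyl group and a dimethoxymethyl group. C4 is also a member of a four-membered ring, where its neighbours are the methylene carbon C7 and the ring oxygen O6. The fourth ring atom, C2, lies between C7 and O6 and bears the carbonyl oxygen. As drawn, from left to right, this step is a loss of carbon dioxide from a 4-alkylidene beta-lactone to an allene. Two ring bonds break in this step, C7-C2 and O6-C4, and they share no atom. The ring opens into two molecules, one holding C4 and C7, the other holding C2 and O6. C7-C4 rises to a double bond, and C2-O6 rises to a double bond. One product, `[CH2:7]=[C:4]=C(C)C(OC)OC`, is an allene with C4 between two double bonds and C7 as its terminal methylene. The other, `O=[C:2]=[O:6]`, is carbon dioxide, with O6 and the former carbonyl oxygen both double-bonded to C2. B3LYP-D3(BJ)/def2-SVP for energies, geometries and harmonic frequencies alike, an ideal gas at 298.15 K and 1 atm; in this class one molecule passes through the saddle point, and barriers count from the reactant at its lowest located minimum. Zero-point energy, thermal enthalpy and entropy all change on the way up; the first two changes, and minus the temperature times the third, make the electronic barrier a free energy of activation. In electronic energy the barrier is 47.2 kcal/mol, in free energy 44.0 kcal/mol: this step's correction comes to -3.2 kcal/mol. -1.0 kcal/mol is the entropy term by itself: translation and nearly all rotation of the single molecule carry through to the saddle point unchanged. Over 60 counted steps of the class: a median correction of -3.9 kcal/mol, -4.5 kcal/mol to -3.1 kcal/mol for four in five; this step's correction lies inside that range. A margin of 0.8 kcal/mol around the electronic barrier less 3.9 kcal/mol took in at least four in five of these steps: keep it for a further step. Here: 43.3 kcal/mol with the median correction, 44.0 kcal/mol by the calculation: 0.7 kcal/mol apart, inside the margin.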